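`CC[C:7](C(=O)OC)=[N+:5]=[N-:9].OC[C:4]#[CH:2]`

Start with what hangs on the reacting atoms. C7, the carbon of the diazo unit, carries an ethyl group and a methyl ester. Its neighbour N5 is the central nitrogen, and N9 is the terminal one. On the alkyne, C4 carries a hydroxymethyl group and C2 carries one hydrogen. The step as drawn is `CC[C:7](C(=O)OC)=[N+:5]=[N-:9].OC[C:4]#[CH:2]>>CC[C@:7]1(C(=O)OC)[N:5]=[N:9][C:4](CO)=[CH:2]1`.

As drawn, from left to right, this step is a 1,3-dipolar cycloaddition of a diazo compound to an alkyne.

C7-C2 forms and N9-C4 forms, and C7-N5 drops to a single bond. The product is a five-membered ring with a double bond between N5 and N9 and another between C4 and C2. Its C7 still holds the ethyl group and the ester, and the hydroxymethyl group stays on C4.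

From the structures, one would expect the ester group to lower the frontier orbital energies of the diazo compound. The forecaster reasoned that this should make the diazo compound a relatively electron-poor partner. The hydroxymethyl group should activate the alkyne only weakly. The forecaster thought the pairing would be only weakly polarized. The ethyl group on C7 should push the barrier up slightly. For the overall energy, the forecaster reasoned that two new sigma bonds should make the step strongly downhill. It expected the ester to lose its conjugation in the ring, and that loss should trim the energy released.

Now for the numbers: the level is ωB97M-V/def2-TZVP//B3LYP-D3(BJ)/def2-SVP in the gas phase, the energies are given in electronic energy and a barrier is counted from the separated molecules, unless something else is named. The climb to the saddle point comes out as a 15.5 kcal/mol barrier in electronic energy above the separated molecules at ωB97M-V/def2-TZVP//B3LYP-D3(BJ)/def2-SVP in the gas phase. On the height of that climb, the blind forecast of 17.0 kcal/mol for the barrier in electronic energy above the separated molecules at ωB97M-V/def2-TZVP//B3LYP-D3(BJ)/def2-SVP in the gas phase lies 1.5 kcal/mol over the calculated value and counts as a hit.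

The same saddle point carries other numbers too. Adding the vibrational ground state gives a 16.4 kcal/mol barrier in electronic energy with zero-point energy above the separated molecules at ωB97M-V/def2-TZVP//B3LYP-D3(BJ)/def2-SVP in the gas phase. The next entry is a 15.9 kcal/mol barrier in enthalpy above the separated molecules at ωB97M-V/def2-TZVP//B3LYP-D3(BJ)/def2-SVP in the gas phase.

Next comes the quantity that governs the rate of a step.

Here the calculation arrives at a 29.0 kcal/mol barrier in free energy (harmonic, 1 atm) above the separated molecules at ωB97M-V/def2-TZVP//B3LYP-D3(BJ)/def2-SVP in the gas phase. Treating the soft vibrations differently gives a 29.6 kcal/mol barrier in free energy (low modes after Grimme, 1 atm) above the separated molecules at ωB97M-V/def2-TZVP//B3LYP-D3(BJ)/def2-SVP in the gas phase. A change of standard state gives a 27.1 kcal/mol barrier in free energy (harmonic, 1 M) above the separated molecules at ωB97M-V/def2-TZVP//B3LYP-D3(BJ)/def2-SVP in the gas phase. With both changes, the figure is a 27.7 kcal/mol barrier in free energy (low modes after Grimme, 1 M) above the separated molecules at ωB97M-V/def2-TZVP//B3LYP-D3(BJ)/def2-SVP in the gas phase.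

Now the choice of method. Level after level on the same structures (the saddle point and the minima on both sides, from B3LYP-D3(BJ)/def2-SVP), the barrier in electronic energy above the separated molecules in the gas phase reads 11.2 kcal/mol at B3LYP-D3(BJ)/def2-SVP, 13.3 kcal/mol at PBE0-D3(BJ)/def2-TZVP, 16.3 kcal/mol at ωB97X-D/6-311+G(d,p), 18.2 kcal/mol at ωB97X-D/def2-TZVP and 15.5 kcal/mol at ωB97M-V/def2-TZVP. Measured against the method that made the geometries, from B3LYP-D3(BJ)/def2-SVP to PBE0-D3(BJ)/def2-TZVP//B3LYP-D3(BJ)/def2-SVP the barrier, counted from the separated molecules, rises by 2.1 kcal/mol; both barriers are in electronic energy in the gas phase. Next in line, from B3LYP-D3(BJ)/def2-SVP to ωB97X-D/6-311+G(d,p)//B3LYP-D3(BJ)/def2-SVP the barrier, counted from the separated molecules, rises by 5.1 kcal/mol; both barriers are in electronic energy in the gas phase. Then, from B3LYP-D3(BJ)/def2-SVP to ωB97X-D/def2-TZVP//B3LYP-D3(BJ)/def2-SVP the barrier, counted from the separated molecules, rises by 7.0 kcal/mol; both barriers are in electronic energy in the gas phase.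

Solvent comes last: going from the gas phase to a conductor-like polarizable continuum model of acetonitrile at B3LYP-D3(BJ)/def2-SVP, in electronic energy, raises the barrier, counted from the separated molecules, by 2.8 kcal/mol. In the same way, going from the gas phase to the SMD (solvation model based on density) continuum model of acetonitrile at B3LYP-D3(BJ)/def2-SVP, in electronic energy, raises the barrier, counted from the separated molecules, by 1.6 kcal/mol. Likewise, going from the gas phase to a conductor-like polarizable continuum model of toluene at B3LYP-D3(BJ)/def2-SVP, in electronic energy, raises the barrier, counted from the separated molecules, by 1.5 kcal/mol. Finally, going from the gas phase to the SMD (solvation model based on density) continuum model of toluene at B3LYP-D3(BJ)/def2-SVP, in electronic energy, moves the barrier, counted from the separated molecules, by 0.5 kcal/mol: the two values count as about the same.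

The path ends on a reaction energy that comes to -45.4 kcal/mol in electronic energy between the minima at the two ends of the path at ωB97M-V/def2-TZVP//B3LYP-D3(BJ)/def2-SVP in the gas phase. The geometry method reports a reaction energy that comes to -39.9 kcal/mol in electronic energy between the minima at the two ends of the path at B3LYP-D3(BJ)/def2-SVP in the gas phase. The two sides, taken apart, show a reaction energy that comes to -50.7 kcal/mol in electronic energy between the separate, relaxed molecules of the two sides at ωB97M-V/def2-TZVP//B3LYP-D3(BJ)/def2-SVP in the gas phase. The blind forecast of -41.0 kcal/mol for the reaction energy in electronic energy between the separate, relaxed molecules of the two sides at ωB97M-V/def2-TZVP//B3LYP-D3(BJ)/def2-SVP in the gas phase lies 9.7 kcal/mol over the calculated value.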